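`O[CH-:7][NH+:8]=[CH2:5].[H][H]`

I start with the ledger of bonds. C7-Ha forms. C5-Hb forms. Ha-Hb breaks. That, with C5-N8 dropping from a double to a single bond, is the whole of what the drawing asks for.

Now the structures. One reactant is `O[CH-:7][NH+:8]=[CH2:5]`. C7 carries the hydroxyl group and a formal negative charge. N8 sits in the middle with a formal positive charge and is drawn with a double bond to C5, a methylene end. The other reactant is `[H][H]`, two hydrogen atoms and nothing else. The product is `O[CH2:7][NH:8][CH3:5]`. There C7 has taken up Ha and C5 has taken up Hb, and both formal charges are gone.

I count the atoms that take part: C7, N8, C5, Hb, Ha. Five atoms, so the transition state is a ring of five.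

My questions are these. Do the two new bonds to carbon change side by side, or does one carbon end go ahead of the other? Does the bond between the two hydrogen atoms give way along with them? Where on the path does the transition state lie? How high is the climb?

I need conventions before I read anything. On the bonding side, the bond orders are of Wiberg's kind, in the IAO basis and the charges are IAO charges. On the energy side, the level is B3LYP-D3(BJ)/def2-SVP in the gas phase and the energies are given in electronic energy, unless something else is named; a barrier is counted from the complex of the two partners.

I go to the reactant end of the path. What I want to see there is how the two hydrogen atoms stand relative to the two carbon ends. The calculation finds that at 4% of the stretch of the path in which the bonds change the electronic energy at B3LYP-D3(BJ)/def2-SVP in the gas phase is 2.2 kcal/mol above the complex of the two partners, with C7-Ha at 2.27 Å (bond order 0.06), C5-Hb at 2.27 Å (0.07), Ha-Hb at 0.77 Å (0.91).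

Next I look for the top. As for its position, the transition state lies at 53% of the stretch of the path in which the bonds change. I look at the same three bonds at that place, and the calculation finds that at 53% of the stretch of the path in which the bonds change the electronic energy at B3LYP-D3(BJ)/def2-SVP in the gas phase is 8.5 kcal/mol above the complex of the two partners, with C7-Ha at 1.74 Å (bond order 0.30), C5-Hb at 1.76 Å (0.31), Ha-Hb at 0.92 Å (0.63).

The height comes with it. The calculation gives a barrier of 8.5 kcal/mol in electronic energy above the complex of the two partners at B3LYP-D3(BJ)/def2-SVP in the gas phase. On the same geometry, the second level gives a barrier of 10.2 kcal/mol in electronic energy above the complex of the two partners at ωB97M-V/def2-TZVP//B3LYP-D3(BJ)/def2-SVP in the gas phase.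

Now the product end. I want to know what remains between Ha and Hb there and how the two carbon ends hold their hydrogen atoms. The calculation finds that at 92% of the stretch of the path in which the bonds change the electronic energy at B3LYP-D3(BJ)/def2-SVP in the gas phase is -25.4 kcal/mol above the complex of the two partners, with C7-Ha at 1.30 Å (bond order 0.82), C5-Hb at 1.29 Å (0.85), Ha-Hb at 1.50 Å (0.08).

That leaves the question of sequence. For the two carbon ends, along the path C5-Hb and C7-Ha change together. For the bond that has to go, along the path Ha-Hb and C7-Ha change together.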